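Notes to self on the ring contraction of `C[c:3]1[o:5][c:8](=O)[nH][c:7]1C`. Start at the reactant end, where every bond is still as drawn. The ring has five atoms: O5 sits between C3 and C8, C8 carries the exocyclic carbonyl oxygen and is also bonded to the ring nitrogen, the nitrogen is bonded to C7, and C7 is bonded back to C3. C3 and C7 each carry a methyl group.

The product is `C[C:3](=[O:5])[C:7]1(C)N[C:8]1=O`. Here C7, the nitrogen and C8 make a ring of three atoms, C8 keeps its carbonyl oxygen, and C3 hangs off C7 as part of an acetyl group. Reading one drawing against the other gives the list of changes. C8-C7 forms. C8-O5 breaks. C3-O5 rises to a double bond, and C3-C7 drops to a single bond. The reacting atoms C8, O5, C3 and C7 make a ring of four atoms at the transition state, so C8 is handed from O5 over to C7 across the C3 bridge.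

Questions to carry along. Do the two bonds at C8 change at once, or one and then the other? Where on the path does the transition state sit? How high is the top?

Conventions, so I can read this again later: charges are IAO charges and bond orders are Wiberg bond orders in the IAO basis. For the energies, barriers are counted from the minimum at the reactant end of the path; unless something else is named they are given in electronic energy, in the gas phase, at B3LYP-D3(BJ)/def2-SVP.

Now walk the path, keeping an eye on C8 and its two partners, O5 and C7. The place to stop and look is the middle, where C8 stands between the oxygen it came from and the carbon it is going to. The calculation finds that 50% into the stretch of the path in which the bonds change, the electronic energy at B3LYP-D3(BJ)/def2-SVP in the gas phase stands at 65.0 kcal/mol above the minimum at the reactant end of the path; C8-C7 is 2.10 Å long (bond order 0.17), C8-O5 is 2.22 Å long (0.20). Both lengths and both bond orders at C8 are worth copying next to the drawing at this spot.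

Where is the top relative to that point? According to the calculation, the transition state comes at 55% of the stretch of the path in which the bonds change. In terms of bond progress, judged by how far the bond changes have come, the transition state is central.

How high is it? The calculation gives a barrier in electronic energy above the minimum at the reactant end of the path at B3LYP-D3(BJ)/def2-SVP in the gas phase that comes to 65.3 kcal/mol. The single-point check on the same geometry gives a barrier in electronic energy above the minimum at the reactant end of the path at ωB97M-V/def2-TZVP//B3LYP-D3(BJ)/def2-SVP in the gas phase that comes to 66.1 kcal/mol.

Next thing to look at is the product end of the stretch: how the three-membered ring stands at C8 and C7, and where O5 has gone. There the calculation finds that 99% into the stretch of the path in which the bonds change, the electronic energy at B3LYP-D3(BJ)/def2-SVP in the gas phase stands at 51.4 kcal/mol above the minimum at the reactant end of the path; C8-C7 is 1.59 Å long (bond order 0.77), C8-O5 is 2.55 Å long (0.03).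

That leaves the question of sequence at C8. By the calculation, C8-O5 is half changed at 26% of the stretch of the path in which the bonds change, while C8-C7 is half changed at 72% of that stretch. As for the order of the two bonds, along the path C8-C7 lags behind C8-O5.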